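Bonds to make and break, reading off `C[C:5](=O)[N:4](C)/[CH:1]=[N:7]/c1cccc([N+](=O)[O-])c1>>C[C:5](=O)[N:7](c1cccc([N+](=O)[O-])c1)/[CH:1]=[N:4]/C`: C5-N7 has to form and C5-N4 has to break. As drawn, from left to right, this step is a 1,3-shift of an acyl group between the two nitrogens of an amidine.

Note to self, the reactant atom by atom. C1 is the amidine carbon: it carries one hydrogen, a single bond to N4 and a double bond to N7. N4 has three neighbours: C1, a methyl group and the acetyl group. The acetyl group is attached through its carbonyl carbon, C5, which also holds a methyl group and the carbonyl oxygen. N7 has two neighbours: C1 and an aryl ring. That ring is a benzene ring with a nitro group meta to N7. Neither nitrogen of the amidine bears a hydrogen. The formal charges in the molecule all sit in the nitro group, plus on its nitrogen and minus on one oxygen, and they cancel, so the whole molecule is neutral.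

N4 and N7 are both attached to C1, so C5 changes between two nitrogens on the same carbon. The methyl group and the oxygen on C5 keep their bonds. In the same step, N4-C1 rises to a double bond and C1-N7 drops to a single bond. The aryl ring, the nitro group and the methyl group on N4 have no bond that changes. One molecule goes in and one isomer comes out, with nothing gained or lost.

New in the product: N7 now bears the acetyl group alongside its aryl ring and C1, while N4 bears its methyl group and a double bond to C1. C1 keeps its one hydrogen.

Both barriers count from the reactant at its lowest located minimum, at B3LYP-D3(BJ)/def2-SVP in the gas phase, with geometries and harmonic frequencies of that level; in this class one molecule passes through the saddle point. The energy that vibrations keep at absolute zero, the zero-point energy, differs between starting point and saddle point: that difference is added. This reaction's barrier: 39.0 kcal/mol in electronic energy, 36.8 kcal/mol with zero-point energy; the correction is -2.2 kcal/mol. 59 reactions of the class are counted: their median correction is -1.7 kcal/mol, and four of five run from -2.0 kcal/mol to -1.4 kcal/mol. Among these reactions a correction of -1.7 kcal/mol brought the electronic barrier to the one with zero-point energy, within a margin of 0.3 kcal/mol, in at least four cases in five. Here: 37.3 kcal/mol with the median correction, 36.8 kcal/mol by the calculation: 0.5 kcal/mol apart, outside the margin.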